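A methyl group on one reactant and amino groups on the other are the groups at or next to the reacting atoms of `C[CH2:7][CH3:3].N/[CH:8]=[CH:1]/N>>C[CH:7]=[CH2:3].N[CH2:8][CH2:1]N`. The steps of its class are taken from two public data sets and computed anew: those in which the same pattern of bonds between the same elements forms, breaks and changes in order.

The first reactant is propane, a chain of three carbons. Two of these carbons react: C7, the central carbon, which carries the methyl group, H7 and one further hydrogen, and C3, a terminal carbon, which carries H3 and two further hydrogens. C7 and C3 are bonded to each other, and each gives up one hydrogen. The second reactant is an alkene of two carbons, C8 and C1, joined by a double bond. Each of them bears one amino group and one hydrogen, and as drawn the two amino groups stand trans across the double bond. Neither reactant contains a ring, and neither carries a formal charge. The nitrogen atoms are outside the reacting set: no bond to nitrogen forms or breaks.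

Two hydrogens pass from propane to the alkene in the same step. The C7-H7 bond breaks and H7-C1 forms; the C3-H3 bond breaks and H3-C8 forms. At the saddle point the reacting atoms form a ring of six atoms, running C7, H7, C1, C8, H3, C3. C7-C3 rises to a double bond, and C1-C8 drops to a single bond. The products are propene, with its methyl group on C7, and a saturated diamine in which C1 has gained H7 and C8 has gained H3, each carbon still bearing its amino group.

Geometries from B3LYP-D3(BJ)/def2-SVP; on them electronic energies in the gas phase, barriers from the separated molecules. Between B3LYP/def2-SVP and B3LYP-D3(BJ)/def2-SVP this step's barrier moves by -5.9 kcal/mol: from 55.2 kcal/mol to 49.3 kcal/mol. The 71 steps of its class computed alike show -5.7 kcal/mol in the median for that change, eight of ten between -6.9 kcal/mol and -4.7 kcal/mol: this step lies inside that span. For a next step of this class computed alike: add the class's median to the barrier at B3LYP/def2-SVP and allow for 1.2 kcal/mol: in eight of ten or more of these steps the sum lay that near the barrier at B3LYP-D3(BJ)/def2-SVP. For this step too the sum came within the allowance: 49.5 kcal/mol, 0.2 kcal/mol from its barrier at B3LYP-D3(BJ)/def2-SVP; taken as it is, the barrier at B3LYP/def2-SVP misses that at B3LYP-D3(BJ)/def2-SVP by 5.9 kcal/mol; this step is itself among the 71 steps counted.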